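`C[Si](C)(C)C[C:10]1=[C:8](Cl)[C:4](=[O:2])[C:6](=[O:9])[N:1]1C>>C[Si](C)(C)C/[C:10](=[N:1]\C)[C:8](Cl)=[C:4]=[O:2].[C-:6]#[O+:9]`

`C[N:1]1[C:6](=[O:9])[C:4](=O)[C:8](Cl)=[C:10]1c1c(F)c(F)c(F)c(F)c1F>>C/[N:1]=[C:10](\c1c(F)c(F)c(F)c(F)c1F)[C:8](Cl)=[C:4]=O.[C-:6]#[O+:9]`

Each of the two reactions drawn here, read from left to right, is a loss of carbon monoxide from a pyrrole-2,3-dione to an imidoylketene.

The single change between the two structures is the group on C10: the (trimethylsilyl)methyl member carries a (trimethylsilyl)methyl group there, and the pentafluorophenyl member carries a pentafluorophenyl group. Everything else in the two reactants is the same. Each reactant is a five-membered ring of one nitrogen and four carbons. Going round it, N1 bears a methyl group and is bonded to C6, a carbonyl carbon with its oxygen O9. C6 is bonded to C4, a second carbonyl carbon. C4 is bonded to C8, which bears the chlorine. C8 is double-bonded to C10, and C10 is bonded back to N1.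

In both reactions two bonds break and none forms as drawn: N1-C6 breaks and C6-C4 breaks. The ring opens, and C6 leaves with O9 as carbon monoxide. In the remaining chain, N1-C10 rises to a double bond, C8-C10 drops to a single bond, and C4-C8 rises to a double bond; in the departing carbon monoxide, C6-O9 rises to a triple bond. The changed group stands on C10, an atom directly bonded to N1, one end of the breaking bond N1-C6. The bond from C10 to the group itself stays as drawn. The products are carbon monoxide and an open-chain imidoylketene, with the chlorine on C8 and the changed group on C10.

No structure is optimised anew in the solvent model: the geometries are the gas-phase ones; either member's barrier starts from the reactant at its lowest located minimum; two barriers that lie 1.0 kcal/mol or less apart count as too close to call; the kind of energy and the level stay the same throughout: electronic energy, at B3LYP-D3(BJ)/def2-SVP.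

In the gas phase one finds a barrier of 51.7 kcal/mol for the (trimethylsilyl)methyl member and of 48.2 kcal/mol for the pentafluorophenyl member; the pentafluorophenyl member's is the lower by 3.5 kcal/mol.

In a conductor-like polarizable continuum model of acetonitrile the calculation gives 58.6 kcal/mol for the (trimethylsilyl)methyl member and 53.1 kcal/mol for the pentafluorophenyl member, a gap of 5.5 kcal/mol with the pentafluorophenyl member as the lower.

The barriers move by +6.9 kcal/mol for the (trimethylsilyl)methyl member and by +4.9 kcal/mol for the pentafluorophenyl member between the gas phase and the conductor-like model of acetonitrile: the gap (the pentafluorophenyl member's barrier less the (trimethylsilyl)methyl member's) goes from -3.5 kcal/mol to -5.5 kcal/mol and so moves by 2.0 kcal/mol.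

Across 202 counted pairs of 139 reactions in this class, 5.0 kcal/mol is the median size of a barrier's move and 0.7 kcal/mol that of a gap's; eight of ten gaps move by 1.6 kcal/mol or less; of the 139 pairs whose gap is called in the gas phase, the order is kept in the conductor-like model of acetonitrile by 125, turned round by none and too close to call for 14; this pair is one of those counted.

If a further pair of this class is in question, carry the gap over from the gas phase to the conductor-like model of acetonitrile unchanged and allow 1.6 kcal/mol, which covers eight cases of ten; the barriers themselves move at least twice as far: 5.0 kcal/mol in the median against 0.7 kcal/mol; none of these numbers says how accurate the continuum model is.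

The gap of this pair moves by 2.0 kcal/mol, which lies beyond the 1.6 kcal/mol of eight in ten; and the order stands: the lower barrier is the pentafluorophenyl member's in the gas phase and in the conductor-like model of acetonitrile.

How often such an estimate holds was counted on some computed cases of the class; for further cases it may hold less often.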